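I start with what the forecaster could see. It saw the two structures, the list of bonds that change, and the method to be used. It saw no energy, no length, no bond order. I take the same starting point.

The reactant is `C=[C:5](/[C:9](C)=[N:2]/N)[NH:7]C`. N7 carries a methyl group and a hydrogen, and it is bonded to C5. C5 also carries a terminal methylene group and is joined to C9. C9 bears a methyl group and is doubly bonded to N2. N2 carries an amino group. The product is `C=[C:5]=[C:9](C)[N:2](N)[NH:7]C`. I read off what has to happen. N7-N2 forms. N7-C5 breaks. C9-C5 rises to a double bond. C9-N2 drops to a single bond. The methylamino group moves from carbon to nitrogen. The reacting atoms N7, C5, C9 and N2 close a ring of four atoms at the transition state.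

Now the forecast. The forecaster reasoned that the product pays on two counts. It thought that the cumulated double bonds at C5 should cost energy against the conjugated starting material. It thought that three singly bonded nitrogens in a row should suffer from repulsion between neighbouring lone pairs, and that the conjugation of the hydrazone would be gone. The forecaster concluded that the step should be strongly endothermic, so the transition state should lie late. The forecaster judged a migration through a ring of four atoms to be orbitally unfavourable, and it expected a very high barrier of the kind a forbidden shift would have. The substituents were expected to help only mildly. For the geometry, the forecaster pictured the breaking bond as already long, and it expected the forming bond to be somewhat shorter than the breaking one.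

I turn to the calculation, geometry first. I take the forming bond. The optimised saddle point has N7-N2 measuring 1.55 Å at the transition state, against N7-N2 measuring 1.40 Å at the product end of the path. The blind forecast of 1.95 Å for N7-N2 at the transition state came out 0.40 Å too long. Then the breaking bond. It starts with N7-C5 measuring 1.39 Å at the reactant end of the path, and the saddle point shows N7-C5 measuring 1.70 Å at the transition state. For this bond, the forecast of 2.05 Å for N7-C5 came out 0.35 Å too long.

What moves at the saddle point? The structure has a single imaginary frequency of 549i cm-1. Within that mode, of the stretching of the two forming and breaking bonds in the imaginary mode, N7-C5 makes up 86%.

Next I ask how far each bond has come. A convention before that: by bond order is meant the Wiberg bond order in the IAO basis, by charge the IAO charge, at B3LYP-D3(BJ)/def2-SVP. The new bond shows an N7-N2 bond order of 0.85 at the transition state, and N7-N2 has made 84% of its change in bond order. The old bond keeps an N7-C5 bond order of 0.63, and N7-C5 has made 45% of its change in bond order. The skeleton goes along, with a C9-C5 bond order of 1.54 and a C9-N2 bond order of 0.97. On average the two forming and breaking bonds stand at 65% of their change in bond order. As for where the saddle point lies on the path, the blind forecast that the transition state would be late holds: this is a late transition state.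

The energies remain. The convention once: the level is ωB97M-V/def2-TZVP//B3LYP-D3(BJ)/def2-SVP in the gas phase and the energies are given in electronic energy, unless something else is named; a barrier is counted from the minimum at the reactant end of the path. From one end of the path to the other I find a reaction energy in electronic energy between the minima at the two ends of the path at ωB97M-V/def2-TZVP//B3LYP-D3(BJ)/def2-SVP in the gas phase that comes to 44.9 kcal/mol. The climb to the saddle point is a barrier in electronic energy above the minimum at the reactant end of the path at ωB97M-V/def2-TZVP//B3LYP-D3(BJ)/def2-SVP in the gas phase that comes to 86.4 kcal/mol. On the height, the blind forecast of 55.0 kcal/mol for the barrier in electronic energy above the minimum at the reactant end of the path at ωB97M-V/def2-TZVP//B3LYP-D3(BJ)/def2-SVP in the gas phase came out 31.4 kcal/mol too low.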